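At the reactant end of the path the chain stands as drawn in `CC(C)[C:4]#[N+:7][N-:6][C:2](C(C)(C)C)=[O:3]`. Reading along it from the left, an isopropyl group is attached to C4, and C4 is joined to N7 by a triple bond. N7 carries the formal positive charge and is bonded to N6, which carries the formal negative charge. N6 is bonded in turn to C2, the carbonyl carbon, and C2 bears a tert-butyl group and a double bond to O3. The molecule holds no ring, and C4 and O3 share no bond. The other side of the reaction is `CC(C)[c:4]1[n:7][n:6][c:2](C(C)(C)C)[o:3]1`. This molecule holds a five-membered ring. Around the ring the atoms run C4, N7, N6, C2, O3 and back to C4, with the isopropyl group still on C4 and the tert-butyl group still on C2. As drawn, from left to right, this step is a ring closure of an N-acyl nitrile imine to a 1,3,4-oxadiazole. One bond is drawn as new: C4-O3 forms and closes the ring. Comparing the two drawings bond by bond, C2-O3 drops to a single bond, N6-C2 rises to a double bond, and C4-N7 drops to a double bond. The formal charges on N7 and N6 are gone in the drawing of the product. All of this is read from the drawings; what remains open concerns the energy and the course of these changes. The level is B3LYP-D3(BJ)/def2-SVP in the gas phase, the energies are given in electronic energy and a barrier is counted from the minimum at the reactant end of the path, unless something else is named. By bond order is meant the Wiberg bond order in the IAO basis. How high is the barrier for this step? The calculation gives a 5.9 kcal/mol barrier above the minimum at the reactant end of the path, in electronic energy at B3LYP-D3(BJ)/def2-SVP in the gas phase. Beside it stands a 4.4 kcal/mol barrier above the minimum at the reactant end of the path, in electronic energy at ωB97M-V/def2-TZVP//B3LYP-D3(BJ)/def2-SVP in the gas phase. The path has a single stage. The pair of atoms to follow along the path is C4 and O3. At 27% of the stretch of the path in which the bonds change, the electronic energy at B3LYP-D3(BJ)/def2-SVP in the gas phase is 5.9 kcal/mol above the minimum at the reactant end of the path, with C4-O3 at 2.33 Å (bond order 0.20). Where does the transition state lie? 27% of the stretch of the path in which the bonds change lies before the transition state. How far has the bond change come at the transition state? Judged by how far the bond change has come at the transition state, 15% (under 40% early, over 60% late), the transition state is early; the per cent of the stretch says where it lies on the way, which is another measure. At which point of the stretch does C4-O3 reach the midpoint of its change? C4-O3 reaches half of its change at 63% of the stretch of the path in which the bonds change. C4-O3 is again the bond to look at. At 75% of the stretch of the path in which the bonds change, the electronic energy at B3LYP-D3(BJ)/def2-SVP in the gas phase is 6.0 kcal/mol below the minimum at the reactant end of the path, with C4-O3 at 1.75 Å (bond order 0.72). The path goes on beyond the point at 75% of that stretch: the energy there is still 26.8 kcal/mol above the minimum at the product end of the path. The step comes with a reaction energy that comes to -32.8 kcal/mol between the minima at the two ends of the path, in electronic energy at B3LYP-D3(BJ)/def2-SVP in the gas phase. On the same geometries the more reliable ωB97M-V/def2-TZVP gives this step a reaction energy of -41.5 kcal/mol.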